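The bonds that have to be made and broken are named by the atom labels of `COC[C@@H:8]1[C:9](=O)[C:6](OC)=[C:1]1OC>>COC/[CH:8]=[C:1](\OC)[C:6](OC)=[C:9]=O`. The step drawn here, read from left to right, is an electrocyclic ring opening of a cyclobutenone to a vinylketene. The reactant is a cyclobutenone, a ring of four carbon atoms that holds a ketone and a carbon-carbon double bond. The product is an open-chain vinylketene, in which a ketene unit stands beside an alkene. C9-C8 breaks; this single bond joins the carbonyl carbon C9 to the saturated ring carbon C8, and its loss opens the ring. No pair of atoms that is unlinked in the reactant becomes bonded in the product, and what is new on the product side lies in the order of bonds between atoms already joined. C1-C8 rises to a double bond, and this is the alkene of the product. C9-C6 rises to a double bond, and this is the carbon-carbon bond of the ketene. C6-C1 drops to a single bond. C8 bears a hydrogen and a methoxymethyl group; it is a stereocentre in the reactant and an alkene carbon in the product. C1 and C6 each bear a methoxy group. C9 keeps its oxygen, as a ketone carbonyl on one side and a ketene carbonyl on the other. As drawn, the methoxymethyl group on C8 and the methoxy group on C1 stand cis across C1-C8. The class is one in which one molecule becomes another; energies, geometries and harmonic frequencies alike come from B3LYP-D3(BJ)/def2-SVP, gas phase; a reaction energy here is the product side's energy less the reactant side's, taken between the reactant and the product, each at its lowest located minimum. The correction of this step is -1.0 kcal/mol: its reaction energy is 15.3 kcal/mol in electronic energy and 14.3 kcal/mol with zero-point energy. With the count of molecules unchanged no vibration is won from free motion or lost to it; each vibration holds zero-point energy even at absolute zero, and the correction comes from how stiff the vibrations are on either side. Whatever the class, over 14,077 computed steps in which one molecule becomes another, the largest with 26 non-hydrogen atoms, the corrections centre on a median of 0.0 kcal/mol, with four in five between -0.9 kcal/mol and +1.8 kcal/mol; for a step whose class is not counted, that gives: the electronic reaction energy as it stands, margin 1.8 kcal/mol. The 919 steps counted for this class have their median correction at -1.0 kcal/mol, and four in five of the corrections lie between -1.3 kcal/mol and -0.6 kcal/mol; this step lies inside that range. The reaction energy with zero-point energy of a further step of this class is estimated by its electronic reaction energy less 1.0 kcal/mol, the margin being 0.4 kcal/mol, as far as that range reaches from the median; such a margin covers the correction alone and says nothing of how accurate either reaction energy is. On this step the coarser rule adds nothing: 15.3 kcal/mol against 14.3 kcal/mol computed, 1.0 kcal/mol apart, inside the coarser rule's margin of 1.8 kcal/mol. The class's rule on this step: 15.3 kcal/mol less 1.0 kcal/mol gives 14.3 kcal/mol, which is the computed value to the tenth; on this step the class's rule is the closer of the two.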